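`CC(C)/[CH:3]=[S+:5]/[O-:9].C[C:8](C)=[CH:1]CC#N`

C3 of the sulfine `CC(C)/[CH:3]=[S+:5]/[O-:9]` carries an isopropyl group and one hydrogen, and a double bond joins it to S5. S5 has O9 as its only other neighbour, with the formal plus charge on S5 and the formal minus charge on O9. The alkene `C[C:8](C)=[CH:1]CC#N` has its double bond between C8 and C1. C8 carries two methyl groups and no hydrogen. C1 carries one hydrogen and a methylene group, and that methylene group bears the cyano group, so a single carbon separates the cyano group from C1. The product is `CC(C)[C@@H:3]1[S:5][O:9][C@@H:1](CC#N)[C:8]1(C)C`, a saturated ring made of C3, S5, O9, C1 and C8.

The step drawn here, read from left to right, is a 1,3-dipolar cycloaddition of a sulfine (a thiocarbonyl oxide) to an alkene.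

Read from the labels, the sulfine unit has C3 and O9 as its ends, with S5 in the middle, and the alkene has C8 and C1 as its ends. Two bonds form. C3-C8 joins the carbon with the isopropyl group to the carbon with the two methyl groups. O9-C1 joins the oxygen to the carbon with the cyanomethyl arm. C3-S5 drops to a single bond, and C8-C1 drops to a single bond. S5-O9 is drawn as a single bond on both sides of the arrow, and the formal charges on S5 and O9 are gone in the product. Going round the product from C3, the ring runs through S5, O9, C1 and C8 and back to C3. C8 now has four carbon neighbours: its two methyl groups, C3 and C1. C3 holds the isopropyl group, its hydrogen, S5 and C8. C1 holds the methylene group, its hydrogen, O9 and C8. S5 has only its two ring neighbours. The isopropyl group, the two methyl groups and the cyanomethyl arm come through unchanged, as none of their bonds stands among those that change. At the saddle point the reacting atoms form a ring of five atoms, C3, S5, O9, C1 and C8, and the shape is exo.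

How far a bond has come means the share that it has made of its change in Wiberg bond order between the path's two ends; energies are electronic, at B3LYP-D3(BJ)/def2-SVP, in the gas phase, counted from the complex of the two partners. The step has a barrier of 18.0 kcal/mol and a reaction energy of -29.3 kcal/mol. The saddle point has C3-C8 at 2.23 Å (bond order 0.39) and O9-C1 at 2.09 Å (bond order 0.35). On the mean the two forming bonds have come 38% of their way at the saddle point; the 299 steps of its class computed alike show a median of 37%, eight of ten between 33% and 39%: this step lies at the upper edge of that span, within a point of its end. These steps split at their median reaction energy, -30.6 kcal/mol: the more downhill half has its saddle points at a median of 36%, the other half at 38%: in this class the bonds have come less far at the saddle points of the more downhill steps; this step is of the less downhill half. Three classes, computed alike and ordered by their median reaction energies, each with that median and, behind it, the median of how far the bonds have come at its saddle points: a 1,3-dipolar cycloaddition of an azide to an alkyne, 145 steps: -66.6 kcal/mol, 22%; this step's class, 299 steps: -30.6 kcal/mol, 37%; a [1,7]-sigmatropic hydrogen shift, 67 steps: -3.7 kcal/mol, 49%. A next step of this step's class has 4 points to allow for around the class's median: eight of ten or more of its steps keep within that; less far the more downhill that next step is. The def2-SVP basis is too small for the bonds of oxidised sulfur. With the geometries unchanged, a better level, ωB97M-V/def2-TZVP, gives this step a barrier of 26.8 kcal/mol and a reaction energy of -24.5 kcal/mol. At ωB97M-V/def2-TZVP the median reaction energy for this step's class would be about -27 kcal/mol in place of -30.6 kcal/mol.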